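How high is the barrier of the step below, and how much does that number differ from one level of theory to the next? The reactant `O=[N:6][N:1]1[CH2:3][C@H:5]1C1CC1` is a three-membered ring of N1, C3 and C5. N1, the ring nitrogen, carries the nitroso group, with N6 as its nitrogen and a terminal oxygen on N6. C3 is a plain methylene end of the ring, and C5 carries one hydrogen and a cyclopropyl ring, which stands next to the reacting atoms and holds none of them. The step as drawn is `O=[N:6][N:1]1[CH2:3][C@H:5]1C1CC1>>O=[N+:6]=[N-:1].C1CC1[CH:5]=[CH2:3]`. As drawn, from left to right, this step is a cheletropic loss of nitrous oxide from an N-nitrosoaziridine.

Reading the two sides atom by atom, C3-N1 and C5-N1 break, so N1 leaves the carbon pair and stays bonded to N6 alone. C3-C5 rises to a double bond, and the cyclopropyl ring stays on C5. N1-N6 rises to a double bond, and the small product is drawn with a positive formal charge on N6 and a negative one on N1.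

Two questions are open. What does it cost to reach the saddle point of this change, and what does that cost come to when the same structures are taken to other levels? The saddle point and the minima on both sides were optimised at B3LYP-D3(BJ)/def2-SVP, and every other level here is a single point on those geometries. The level is B3LYP-D3(BJ)/def2-SVP in the gas phase and the energies are given in electronic energy, unless something else is named; a barrier is counted from the reactant at its lowest located minimum.

The first single point keeps the basis set of the optimisation. In electronic energy in the gas phase, the change from B3LYP-D3(BJ)/def2-SVP to B3LYP/def2-SVP//B3LYP-D3(BJ)/def2-SVP moves the barrier, counted from the reactant at its lowest located minimum, by 0.5 kcal/mol, which counts as about the same. The second single point changes the basis set alone. In electronic energy in the gas phase, the change from B3LYP-D3(BJ)/def2-SVP to B3LYP-D3(BJ)/def2-TZVP//B3LYP-D3(BJ)/def2-SVP lowers the barrier, counted from the reactant at its lowest located minimum, by 4.1 kcal/mol. The third brings in another functional on that same basis set. In electronic energy in the gas phase, the change from B3LYP-D3(BJ)/def2-SVP to ωB97M-V/def2-TZVP//B3LYP-D3(BJ)/def2-SVP raises the barrier, counted from the reactant at its lowest located minimum, by 3.4 kcal/mol.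

Now the barriers themselves, in the same order. The optimised structures carry a 21.6 kcal/mol barrier in electronic energy above the reactant at its lowest located minimum at B3LYP-D3(BJ)/def2-SVP in the gas phase. The first single point has a 22.1 kcal/mol barrier in electronic energy above the reactant at its lowest located minimum at B3LYP/def2-SVP//B3LYP-D3(BJ)/def2-SVP in the gas phase. The second has a 17.5 kcal/mol barrier in electronic energy above the reactant at its lowest located minimum at B3LYP-D3(BJ)/def2-TZVP//B3LYP-D3(BJ)/def2-SVP in the gas phase. The third has a 25.0 kcal/mol barrier in electronic energy above the reactant at its lowest located minimum at ωB97M-V/def2-TZVP//B3LYP-D3(BJ)/def2-SVP in the gas phase.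

The energy between the two sides remains, again in that order. The step has a reaction energy of -22.6 kcal/mol in electronic energy between the separate, relaxed molecules of the two sides at B3LYP-D3(BJ)/def2-SVP in the gas phase. Next stands a reaction energy of -26.4 kcal/mol in electronic energy between the separate, relaxed molecules of the two sides at B3LYP/def2-SVP//B3LYP-D3(BJ)/def2-SVP in the gas phase. Then comes a reaction energy of -28.4 kcal/mol in electronic energy between the separate, relaxed molecules of the two sides at B3LYP-D3(BJ)/def2-TZVP//B3LYP-D3(BJ)/def2-SVP in the gas phase. The final entry is a reaction energy of -20.9 kcal/mol in electronic energy between the separate, relaxed molecules of the two sides at ωB97M-V/def2-TZVP//B3LYP-D3(BJ)/def2-SVP in the gas phase.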